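The question: for the step `COC(=O)[C@H]1[C@H](C(C)C)[C@@H:6]2[N:2]=[N:4][C@H:8]1[CH:9]=[N:5]2>>COC(=O)[C@H]1[C@H](C(C)C)[CH:6]=[N:5][CH:9]=[CH:8]1.[N:4]#[N:2]`, which bonds change, how long are the two breaking bonds at the transition state, how far along is that state, and how high is the barrier?

The forecaster could see the structures, the bonds that change, the level and the medium; it could see no number of the calculation.

The structures can be read directly. In the reactant, C6 and C8 are bridgeheads linked by three bridges. One bridge is the nitrogen pair N2 and N4, joined by a double bond. The second is C9 and N5, also joined by a double bond. The third is the pair of ring carbons that carry the ester group and the isopropyl group, with the ester-bearing carbon bonded to C8 and the isopropyl-bearing carbon bonded to C6.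

Reading across to the products, C8-N4 and N2-C6 break and the nitrogen pair leaves as dinitrogen, so N4-N2 rises to a triple bond. In the ring that stays behind, C6-N5 rises to a double bond, C8-C9 rises to a double bond and N5-C9 drops to a single bond. The ring that stays behind has six atoms.

The step drawn here, read from left to right, is a retro-Diels-Alder loss of dinitrogen from the bicyclic adduct of an azine and an alkene.

The forecaster reasoned that the loss of dinitrogen would give the step a strong driving force. It concluded that the transition state should therefore be early and resemble the reactant. It expected the stability of the departing nitrogen to keep the barrier down. The opening of the bicyclic frame should help as well. The forecaster judged that both breaking bonds would be stretched only moderately from single-bond values. It reasoned that N2-C6 should lag slightly beside the forming carbon-nitrogen double bond, which would leave C8-N4 a bit longer.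

In the calculation, the path has a single stage, and its saddle point has a single imaginary frequency of 506i cm-1. C8-N4 makes up 53% of the stretching of the two breaking bonds in the imaginary mode, and N2-C6 makes up 47% of the stretching of the two breaking bonds in the imaginary mode.

The lengths of these two bonds come next. Starting with the bond at C8, the optimised structures have C8-N4 measuring 1.51 Å at the reactant end of the path and C8-N4 measuring 1.87 Å at the transition state. The forecast of 2.10 Å for C8-N4 is 0.23 Å longer than the calculated value. At C6 the corresponding pair is N2-C6 measuring 1.50 Å at the reactant end of the path and N2-C6 measuring 1.78 Å at the transition state. The forecast of 2.02 Å for N2-C6 is 0.24 Å longer than the calculated value. Side by side at the saddle point, N2-C6 at the transition state, 1.78 Å, is shorter than C8-N4, 1.87 Å.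

By bond order is meant the Wiberg bond order in the IAO basis, by charge the IAO charge, at B3LYP-D3(BJ)/def2-SVP. On that measure, the bond order of C8-N4 at the transition state, 0.55, and that of N2-C6, 0.60, are about the same. The nitrogen pair shows an N4-N2 bond order of 2.34 at the transition state. In the ring, the computed structure has a C8-C9 bond order of 1.25, a C6-N5 bond order of 1.26 and an N5-C9 bond order of 1.59.

Progress along the change is the next question. C8-N4 has made 41% of its change in bond order, and N2-C6 has made 36% of its change in bond order. The two breaking bonds have made 39% of their change in bond order on average. As for the look of the saddle point, the blind forecast that the transition state would be early holds: the saddle point is early.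

The energy of the step remains. Energies are given in electronic energy at ωB97X-D/def2-TZVP//B3LYP-D3(BJ)/def2-SVP in the gas phase, unless something else is named, and a barrier is counted from the reactant at its lowest located minimum. For the step as drawn, the calculation gives a reaction energy of -33.2 kcal/mol in electronic energy between the separate, relaxed molecules of the two sides at ωB97X-D/def2-TZVP//B3LYP-D3(BJ)/def2-SVP in the gas phase. For the climb to the saddle point, keeping the structures of the saddle point and of the minima on both sides as B3LYP-D3(BJ)/def2-SVP gave them, the barrier in electronic energy above the reactant at its lowest located minimum in the gas phase is 7.7 kcal/mol at B3LYP-D3(BJ)/def2-SVP, 5.8 kcal/mol at B3LYP-D3(BJ)/def2-TZVP, 9.4 kcal/mol at M06-2X/6-311+G(d,p), 9.0 kcal/mol at M06-2X/def2-TZVP and 10.7 kcal/mol at ωB97X-D/def2-TZVP. The blind forecast of 20.0 kcal/mol for the barrier in electronic energy above the reactant at its lowest located minimum at ωB97X-D/def2-TZVP//B3LYP-D3(BJ)/def2-SVP in the gas phase lies 9.3 kcal/mol over the calculated value.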